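`C[c:6]1[cH:2][cH:1]c(=O)o[cH:3]1.CC(C)(C)[C:4]#[CH:5]>>CC(C)(C)[C:4]1=[CH:5][C@H:3]2OC(=O)[C@@H:1]1[CH:2]=[C:6]2C`

`C[c:6]1[cH:2][cH:1]c(=O)o[cH:3]1.c1ccc([C:4]#[CH:5])nc1>>C[C:6]1=[CH:2][C@H:1]2C(=O)O[C@@H:3]1[CH:5]=[C:4]2c1ccccn1`

One class holds both reactions shown: taken from left to right as drawn, either one is a Diels-Alder reaction of a 2-pyrone with an alkyne.

Same in both members: the left-hand side holds one pyrone, methyl group on C6, and one terminal alkyne, with C4 triple-bonded to C5 and a hydrogen on C5. The pyrone is a six-membered ring with one ring oxygen. Ring order, for my own reference: carbonyl carbon, C1, C2, C6, C3, ring oxygen.

The right-hand side of each member is one bridged bicyclic lactone. Two bonds form, C1-C4 and C3-C5, and they are the same two in both members. No pair of atoms bonded on the left-hand side comes apart on the right-hand side. C1-C2 and C6-C3 drop to single bonds, C2-C6 rises to a double bond, and C4-C5 drops to a double bond. C1 and C3 are now the bridgeheads, linked through three bridges: the ester unit, C2 with C6, and C4 with C5.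

The one group changed is the substituent on C4: a tert-butyl group in the tert-butyl member, and in the 2-pyridyl member a 2-pyridyl group, attached through the ring carbon beside the pyridine nitrogen. On both sides it sits directly on C4, an atom whose bonds change: on the alkyne carbon on the left-hand side, and on the alkene carbon carrying the new C1-C4 bond on the right-hand side.

Which member has the lower, that is the more negative, reaction energy is said only for differences above 1.0 kcal/mol; one definition serves both members: right-hand side less left-hand side, taken between the separate, relaxed molecules of the two sides; at neither level is a structure relaxed again: reactants and products stand as optimised at B3LYP-D3(BJ)/def2-SVP; only the level changes; the reaction energies stay electronic and in the gas phase.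

The tert-butyl member has a reaction energy of -39.4 kcal/mol at B3LYP-D3(BJ)/def2-SVP, the 2-pyridyl member one of -42.7 kcal/mol; the two differ by 3.3 kcal/mol, with the 2-pyridyl member the lower.

For the reaction energy at ωB97M-V/def2-TZVP the calculation returns -41.5 kcal/mol for the tert-butyl member and -44.0 kcal/mol for the 2-pyridyl member; the difference comes to 2.5 kcal/mol, and the lower value belongs to the 2-pyridyl member.

Run the 2-pyridyl member's reaction forwards and the tert-butyl member's backwards, on paper: the energy of that exchange is the 2-pyridyl member's reaction energy less the tert-butyl member's.

The tert-butyl member's reaction energy shifts by -2.1 kcal/mol between B3LYP-D3(BJ)/def2-SVP and ωB97M-V/def2-TZVP; the 2-pyridyl member's shifts by -1.3 kcal/mol; the difference was -3.3 kcal/mol and becomes -2.5 kcal/mol: a change of 0.8 kcal/mol.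

For 533 pairs from 315 reactions of the class, 0.4 kcal/mol is the median size of a difference's change, 1.9 kcal/mol that of a reaction energy's shift; in eight pairs out of ten the change is 0.9 kcal/mol or less; a lower member is named at B3LYP-D3(BJ)/def2-SVP in 414 pairs; at ωB97M-V/def2-TZVP that member stays lower in 391, gives way in none, and the call is too close in 23; that count includes this pair.

Looking ahead to the next pair of this class, no correction is applied: the difference at B3LYP-D3(BJ)/def2-SVP is taken over at ωB97M-V/def2-TZVP, and eight times out of ten that misses by 0.9 kcal/mol or less; the lower member stays the lower in 391 of 414 pairs that can be ranked; one reaction energy alone shifts by 1.9 kcal/mol in the median, at least double the 0.4 kcal/mol of a difference; the accuracy of either level is not what these counts test.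

This pair: a change of 0.8 kcal/mol in the difference, within the 0.9 kcal/mol that covers eight pairs in ten; the ranking is the same both times: the 2-pyridyl member lies lower at B3LYP-D3(BJ)/def2-SVP and at ωB97M-V/def2-TZVP.

How often such an estimate holds was counted on some computed cases of the class; for further cases it may hold less often.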